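Let us put the step on the board: `COC[C:8]#[C:7][CH2:1][O:6][S:3]c1ccccc1>>COC[C:8](=[C:7]=[CH2:1])[S@@:3](c1ccccc1)=[O:6]`. On the left, C8 carries the methoxymethyl group and is triple-bonded to C7; C7 is joined to the methylene carbon C1, C1 carries O6, and O6 is bonded to S3, which bears the phenyl ring. On the right, C8 still carries the methoxymethyl group and now holds S3, and S3 carries the phenyl ring and O6.

As drawn, from left to right, this step is a [2,3]-sigmatropic rearrangement of a propargylic sulfenate to an allenyl sulfoxide.

Reading the two sides against each other, we see that the new bond C8-S3 forms and C1-O6 breaks. C7-C1 rises to a double bond, O6-S3 gains double-bond character, and C8-C7, drawn triple on the left, stands double on the right. At the saddle point the reacting atoms form a ring of five atoms. The saddle point and the minima on both sides are optimised at B3LYP-D3(BJ)/def2-SVP, and each other level on our board is a single point on those geometries.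

So we have three questions. How high is the barrier at each level? On which side of zero does the reaction energy stand at each? And how far does each barrier stand from the one at the level of the geometry?

The setting, unless another is named: electronic energy, B3LYP-D3(BJ)/def2-SVP, the gas phase, with a barrier measured from the reactant at its lowest located minimum. Our opening entry for the step is a barrier of 19.3 kcal/mol at B3LYP-D3(BJ)/def2-SVP in the gas phase, in electronic energy, above the reactant at its lowest located minimum. Beside it we write a barrier of 20.7 kcal/mol at B3LYP/def2-SVP//B3LYP-D3(BJ)/def2-SVP in the gas phase, in electronic energy, above the reactant at its lowest located minimum. The next line carries a barrier of 14.5 kcal/mol at B3LYP-D3(BJ)/def2-TZVP//B3LYP-D3(BJ)/def2-SVP in the gas phase, in electronic energy, above the reactant at its lowest located minimum. Under that we put a barrier of 15.5 kcal/mol at PBE0-D3(BJ)/def2-TZVP//B3LYP-D3(BJ)/def2-SVP in the gas phase, in electronic energy, above the reactant at its lowest located minimum. The calculation then gives a barrier of 25.5 kcal/mol at M06-2X/6-311+G(d,p)//B3LYP-D3(BJ)/def2-SVP in the gas phase, in electronic energy, above the reactant at its lowest located minimum. Our final barrier entry is a barrier of 26.0 kcal/mol at ωB97X-D/def2-SVP//B3LYP-D3(BJ)/def2-SVP in the gas phase, in electronic energy, above the reactant at its lowest located minimum.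

Now we turn to the product and take the levels in the same order. We start this second list with a reaction energy of 5.6 kcal/mol at B3LYP-D3(BJ)/def2-SVP in the gas phase, in electronic energy, between the reactant and the product, each at its lowest located minimum. Its neighbour is a reaction energy of 6.1 kcal/mol at B3LYP/def2-SVP//B3LYP-D3(BJ)/def2-SVP in the gas phase, in electronic energy, between the reactant and the product, each at its lowest located minimum. The next line holds a reaction energy of -5.5 kcal/mol at B3LYP-D3(BJ)/def2-TZVP//B3LYP-D3(BJ)/def2-SVP in the gas phase, in electronic energy, between the reactant and the product, each at its lowest located minimum. Under it stands a reaction energy of -6.5 kcal/mol at PBE0-D3(BJ)/def2-TZVP//B3LYP-D3(BJ)/def2-SVP in the gas phase, in electronic energy, between the reactant and the product, each at its lowest located minimum. The calculation also has a reaction energy of 7.9 kcal/mol at M06-2X/6-311+G(d,p)//B3LYP-D3(BJ)/def2-SVP in the gas phase, in electronic energy, between the reactant and the product, each at its lowest located minimum. This list closes with a reaction energy of 7.8 kcal/mol at ωB97X-D/def2-SVP//B3LYP-D3(BJ)/def2-SVP in the gas phase, in electronic energy, between the reactant and the product, each at its lowest located minimum.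

That leaves our third question, the shifts of the barrier, which we read line by line. On the line for the undamped entry's neighbour, from B3LYP-D3(BJ)/def2-SVP to B3LYP/def2-SVP//B3LYP-D3(BJ)/def2-SVP the barrier, counted from the reactant at its lowest located minimum, rises by 1.4 kcal/mol; both barriers are in electronic energy in the gas phase. On the next line, from B3LYP-D3(BJ)/def2-SVP to B3LYP-D3(BJ)/def2-TZVP//B3LYP-D3(BJ)/def2-SVP the barrier, counted from the reactant at its lowest located minimum, falls by 4.8 kcal/mol; both barriers are in electronic energy in the gas phase. On the line under that, from B3LYP-D3(BJ)/def2-SVP to PBE0-D3(BJ)/def2-TZVP//B3LYP-D3(BJ)/def2-SVP the barrier, counted from the reactant at its lowest located minimum, falls by 3.8 kcal/mol; both barriers are in electronic energy in the gas phase. Then, from B3LYP-D3(BJ)/def2-SVP to M06-2X/6-311+G(d,p)//B3LYP-D3(BJ)/def2-SVP the barrier, counted from the reactant at its lowest located minimum, rises by 6.2 kcal/mol; both barriers are in electronic energy in the gas phase. On our final line, from B3LYP-D3(BJ)/def2-SVP to ωB97X-D/def2-SVP//B3LYP-D3(BJ)/def2-SVP the barrier, counted from the reactant at its lowest located minimum, rises by 6.7 kcal/mol; both barriers are in electronic energy in the gas phase. Outside that comparison, ωB97M-V/def2-TZVP, which benchmarks usually find more accurate, gives this step a barrier of 21.2 kcal/mol on the same geometries. For steps of this kind ωB97M-V/def2-TZVP puts the reaction energy about 11 kcal/mol lower than M06-2X/6-311+G(d,p) does, which would make it about -3 kcal/mol for this step. Whether the step is uphill or downhill therefore depends on the level. By experiment this kind of rearrangement runs downhill, even where a calculation makes it uphill: in solution, propargylic sulfenates as a rule turn wholly into the allenyl sulfoxides.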